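Read from the drawing, the reaction `O=[C:9]=[N:4]C(O)O.[CH4:5]>>O=[C:9]([NH:4]C(O)O)[CH3:5]` joins an isocyanate, whose nitrogen N4 carries a dihydroxymethyl group and whose carbon C9 carries a doubly bonded oxygen, to methane, whose carbon C5 bears H5 and three other hydrogens. The bonds that change in this step: a carbon-carbon bond forms, a hydrogen-nitrogen bond forms, a carbon-hydrogen bond breaks and a carbon-nitrogen double bond becomes a single bond; the members of its class, steps that start from two molecules, drawn from a public data set and recomputed here, share this pattern. In the steps of one class the same bonds change and the same ones share an atom; the members have at most 10 non-hydrogen atoms.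

In `O=[C:9]=[N:4]C(O)O` the carbon C9 stands between N4 and the terminal oxygen, with a double bond to each, and it bears no hydrogen. N4 bears no hydrogen either; its second neighbour is the carbon of the dihydroxymethyl group, which holds two hydroxyl groups and one hydrogen. In `[CH4:5]` C5 is the sole heavy atom. Neither molecule carries a formal charge, and neither contains a ring. In the same step C5-H5 breaks, C5-C9 forms, N4-H5 forms and N4-C9 drops to a single bond. At the saddle point the reacting atoms form a ring of four atoms: C5, H5, N4 and C9. The product `[CH3:5][C:9](=O)[NH:4]C(O)O` is an amide. C9, with two neighbours in the isocyanate, now has three, the new one being the methyl carbon C5, and N4 now bears the former H5 as its third neighbour.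

On geometries from B3LYP-D3(BJ)/def2-SVP throughout: electronic energies in the gas phase, with barriers from the separated molecules. Between B3LYP-D3(BJ)/def2-SVP and ωB97M-V/def2-TZVP this step's barrier moves by +1.4 kcal/mol: from 68.5 kcal/mol to 69.9 kcal/mol. Eight of ten of the 76 steps of its class computed alike show a move between +1.5 kcal/mol and +6.8 kcal/mol, with a median of +3.7 kcal/mol: this step lies under the lower end of that span. Take the barrier at B3LYP-D3(BJ)/def2-SVP of a next step computed alike and add the median of its class; the barrier at ωB97M-V/def2-TZVP should lie within 3.1 kcal/mol of that: it held in eight of ten or more of these steps. Left as it stands, this step's 68.5 kcal/mol at B3LYP-D3(BJ)/def2-SVP lies 1.4 kcal/mol from its barrier at ωB97M-V/def2-TZVP; the class's median added gives a sum of 72.2 kcal/mol, 2.3 kcal/mol away: within the allowance; here the barrier at B3LYP-D3(BJ)/def2-SVP taken as it is lies nearer than the sum; the allowance is the longer of the span's two sides from the median, so a step beyond the end nearer the median can still lie within the allowance. The 76 steps counted include this step.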